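Bonds to track in `C[C@@H:8]1[C:1](=O)[O:2][CH2:9]1>>C[CH:8]=[C:1]=O.[O:2]=[CH2:9]`: C8-C9, O2-C1, C8-C1 and C9-O2. The steps of one class all share one pattern of changing bonds between the same elements; in this step a carbon-carbon bond breaks, a carbon-oxygen bond breaks, a carbon-carbon single bond becomes a double bond and a carbon-oxygen single bond becomes a double bond; the members are steps that start from one molecule, taken from two public data sets and computed anew. The sorting looks at the changing bonds and at which of them share an atom, at nothing beyond in the molecule; the members hold up to 9 non-hydrogen atoms.

The starting molecule, `C[C@H:8]1[CH2:9][O:2][C:1]1=O`, is a lactone with a four-membered ring, which runs C1, O2, C9, C8 and back to C1. C1 is the carbonyl carbon of the ester group: it bears the exocyclic oxygen and has single bonds to the ring oxygen O2 and to C8. C9 is a methylene carbon, with two hydrogens, bonded to O2 and to C8. C8 is the stereocentre, with a methyl group and one hydrogen on it. C8-C9 and O2-C1 break in the same step, and one molecule comes apart into two. At the saddle point the reacting atoms form a ring of four atoms. C8-C1 rises to a double bond, which gives the ketene `C[CH:8]=[C:1]=O`: C1 now bears two double bonds, one to C8 and one to its oxygen. C9-O2 rises to a double bond, which gives formaldehyde, `[CH2:9]=[O:2]`: O2 is now a carbonyl oxygen, and C9 bears only that oxygen and its two hydrogens.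

Electronic energies in the gas phase, barriers from the minimum at the reactant end of the path; both levels on geometries from B3LYP-D3(BJ)/def2-SVP. From M06-2X/def2-TZVP to ωB97M-V/def2-TZVP this step's barrier goes from 60.5 kcal/mol to 60.7 kcal/mol: by +0.2 kcal/mol. Its class, 99 steps computed alike, has a median of -0.9 kcal/mol for that change, with eight of ten from -1.5 kcal/mol to +0.7 kcal/mol: this step lies inside that span. Here the allowance outweighs the class's median move, -0.9 kcal/mol; take the barrier at M06-2X/def2-TZVP of a next step computed alike and add the median of its class; the barrier at ωB97M-V/def2-TZVP should lie within 1.6 kcal/mol of that: of the steps counted, eight of ten or more bear that out. Taken as it is, this step's barrier at M06-2X/def2-TZVP misses the one at ωB97M-V/def2-TZVP by 0.2 kcal/mol; the sum with the median, 59.6 kcal/mol, is 1.1 kcal/mol off, within the allowance; on this step the median added makes the miss larger, not smaller. This step is one of the 99 steps counted.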